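Start with what you can read off the drawing, `C/[CH:4]=[CH:5]\[CH:8]=[CH2:7].CC(=O)OC[CH:9]=[O:6]>>CC(=O)OC[C@H:9]1[CH2:7][CH:8]=[CH:5][C@H:4](C)[O:6]1`: the diene `[CH2:7]=[CH:8]/[CH:5]=[CH:4]\C` carries a methyl group on C4, C7 is a methylene end, and the aldehyde carbon C9 bears an acetoxymethyl group. Now look at the second reaction. The diene stays, and the aldehyde is `CCC[CH:9]=[O:6]`, with a propyl group on C9 and nothing else altered. Where does the change sit, then? You find it directly on C9, an atom that gains a bond. Which bonds have to change? Read the product: C7-C9 forms, C4-O6 forms, and a ring of six atoms closes. C9-O6, C4-C5 and C7-C8 drop to single bonds, and C5-C8 rises to a double bond.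

What would you guess from the structures alone? The forecaster reasoned that a propyl chain would leave the aldehyde as a plain alkyl aldehyde. It reasoned that the ester oxygen, one carbon away from C9, would pull electron density through the bonds and make C9 more electrophilic. That pull should lower the barrier. The forecaster expected the acetoxymethyl member to have the lower barrier, and it guessed the size of the gap.

Now for the calculation: unless something else is named, barriers are counted from the separated molecules and given in electronic energy, in the gas phase, at ωB97M-V/def2-TZVP//B3LYP-D3(BJ)/def2-SVP. The blind forecast that the acetoxymethyl member would have the lower barrier holds: the barrier in electronic energy above the separated molecules at ωB97M-V/def2-TZVP//B3LYP-D3(BJ)/def2-SVP in the gas phase for the propyl member, 29.8 kcal/mol, is higher than that for the acetoxymethyl member, 26.1 kcal/mol. As to the size of that gap, the blind forecast of 2.5 kcal/mol for the gap by which the acetoxymethyl member would lie below the other, both barriers taken in electronic energy above the separated molecules at ωB97M-V/def2-TZVP//B3LYP-D3(BJ)/def2-SVP in the gas phase, came out 1.2 kcal/mol too small, which counts as a hit. How does it read from one member to the other? The barrier in electronic energy above the separated molecules at ωB97M-V/def2-TZVP//B3LYP-D3(BJ)/def2-SVP in the gas phase of the propyl member lies 3.7 kcal/mol above that of the acetoxymethyl member.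

Take the transition states next. The changed group stands on C9. The next bond to ask about is C7-C9, and then C4-O6 on the oxygen of that same carbonyl. You will also want the charges on the reacting atoms, and how evenly the two new bonds come in. By bond order is meant the Wiberg bond order in the IAO basis, by charge the IAO charge, at B3LYP-D3(BJ)/def2-SVP. The two members are about the same in the mean share of their change in bond order that the two forming bonds have made, the charge on C7, the charge on C4, the charge on C9, the charge on O6 and the synchronicity, all at the transition state.

Where does the step end? The reaction energy in electronic energy between the separate, relaxed molecules of the two sides at ωB97M-V/def2-TZVP//B3LYP-D3(BJ)/def2-SVP in the gas phase for the propyl member, -28.3 kcal/mol, is higher than that for the acetoxymethyl member, -30.3 kcal/mol. One last pair of barriers is for you to set beside those you have seen: the barrier in electronic energy above the separated molecules at B3LYP-D3(BJ)/def2-SVP in the gas phase for the acetoxymethyl member, 19.6 kcal/mol, is lower than that for the propyl member, 24.4 kcal/mol.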